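Let us start with what the forecaster could see. It had the structures, the bonds that change, the level and the medium, and it had no number from the calculation. You are in the same position now, so look at the reaction as drawn: `COC/[CH:5]=[CH:6]/[CH:2]=[CH2:4].c1coc(C[CH:9]=[O:8])n1>>COC[C@H:5]1[CH:6]=[CH:2][CH2:4][C@H:9](Cc2ncco2)[O:8]1`.

As drawn, from left to right, this step is a hetero-Diels-Alder reaction of a diene with a heterodienophile.

Partner A is `[CH2:4]=[CH:2]/[CH:6]=[CH:5]/COC`, which bears C2, C4, C5 and C6, and partner B is `[O:8]=[CH:9]Cc1ncco1`, which bears O8 and C9.

What can you read off the drawing? C4-C9 and C5-O8 form, and the product is a six-membered ring. C4-C2, C6-C5 and C9-O8 drop to single bonds, and C2-C6 rises to a double bond. The methoxymethyl group stands on C5, and the oxazolylmethyl group stands on C9.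

How would someone reason from there? The forecaster reasoned that neither partner was strongly activated. It thought that the alkyl substituent did nothing special for the carbonyl of partner B, and it judged the methoxymethyl group on C5 a weak donor. The forecaster expected a sluggish reaction with a plain aldehyde and no Lewis acid. From that, the forecaster guessed a figure for the barrier.

And the two forming bonds? The forecaster expected C4-C9 to be the shorter of the pair because C9 should be the more electrophilic site and C4 the more nucleophilic end of the diene. It expected C5-O8 to be the longer, and it reasoned that oxygen would be a poorer partner at this stage and that C5 would suffer from its substituent. The forecaster guessed a distance for each bond. Finally, the forecaster concluded that the transition state would be central and neither early nor strongly product-like.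

Now turn to the calculation. The path runs in one stage.

What do you find at the saddle point? The optimised structure has a C4-C9 distance of 2.04 Å at the transition state. The forecast of 2.05 Å for C4-C9 was 0.01 Å too long, which counts as a hit. Now go to the oxygen end, where the same structure has a C5-O8 distance of 2.08 Å. The forecast of 2.45 Å for C5-O8 was 0.37 Å too long. Compare the closed ring, which has a C4-C9 distance of 1.53 Å at the product end of the path and a C5-O8 distance of 1.42 Å.

Distances are one measure, and bond orders are another. Charges are IAO charges and bond orders are Wiberg bond orders in the IAO basis, at B3LYP-D3(BJ)/def2-SVP. The computed structure has C4-C9 with a bond order of 0.48 at the transition state and C5-O8 with a bond order of 0.31. C4-C9 stands at 48% of its change in bond order, and C5-O8 stands at 33% of its change in bond order. The two forming bonds have made 40% of their change in bond order on average. The blind forecast that the transition state would be central holds: this is a central transition state.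

What about the old bonds? Along the chain of partner A you see C2-C6 with a bond order of 1.43 at the transition state, C4-C2 with a bond order of 1.41 and C6-C5 with a bond order of 1.44. The carbonyl of partner B shows C9-O8 with a bond order of 1.44.

Next, look at the charges on the atoms of the new carbon-oxygen bond. The carbon end has -0.14 e on C5 at the reactant end of the path and then 0.01 e on C5 at the transition state. The oxygen end has -0.37 e on O8 at the reactant end of the path and then -0.47 e on O8 at the transition state.

That leaves the energies, and you need one convention for them: unless something else is named, an energy here is an electronic energy at ωB97M-V/def2-TZVP on geometries from B3LYP-D3(BJ)/def2-SVP in the gas phase and a barrier is counted from the separated molecules. The path computed for this step runs through the exo saddle point, though the endo one is lower in energy.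

Which frontier orbitals face each other? Partner A offers the HOMO of partner A at -6.3 eV at B3LYP-D3(BJ)/def2-SVP and the LUMO of partner A at -0.9 eV at B3LYP-D3(BJ)/def2-SVP. Partner B offers the HOMO of partner B at -6.9 eV at B3LYP-D3(BJ)/def2-SVP and the LUMO of partner B at -1.2 eV at B3LYP-D3(BJ)/def2-SVP. The gap from the HOMO of partner B to the LUMO of partner A at B3LYP-D3(BJ)/def2-SVP, 6.0 eV, is larger than the gap from the HOMO of partner A to the LUMO of partner B at B3LYP-D3(BJ)/def2-SVP, 5.1 eV.

What does it cost to bring each partner into shape? The electronic distortion energy of partner A at B3LYP-D3(BJ)/def2-SVP in the gas phase, 25.8 kcal/mol, is larger than that of partner B, 15.9 kcal/mol. Set beside this, you have an electronic interaction energy of -26.8 kcal/mol between the two distorted partners at the transition state at B3LYP-D3(BJ)/def2-SVP in the gas phase.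

What about the step as a whole? The calculation arrives at a reaction energy that comes to -29.9 kcal/mol in electronic energy between the separate, relaxed molecules of the two sides at ωB97M-V/def2-TZVP//B3LYP-D3(BJ)/def2-SVP in the gas phase.

So how high is the climb? The geometry level alone gives a 14.8 kcal/mol barrier in electronic energy above the separated molecules at B3LYP-D3(BJ)/def2-SVP in the gas phase.

The figure to hold on to is a 20.8 kcal/mol barrier in electronic energy above the separated molecules at ωB97M-V/def2-TZVP//B3LYP-D3(BJ)/def2-SVP in the gas phase.

The blind forecast of 28.0 kcal/mol for the barrier in electronic energy above the separated molecules at ωB97M-V/def2-TZVP//B3LYP-D3(BJ)/def2-SVP in the gas phase was 7.2 kcal/mol too high.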